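Exam question: which bonds have to be made and broken in `C[c:10]1[n:7][n:3][cH:1][n:6][n:2]1.CCO[C:9]#[CH:11]>>CCO[C:9]1=[CH:11][C@H:1]2[N:3]=[N:7][C@:10]1(C)[N:2]=[N:6]2`, and what barrier does this step have?

As drawn, from left to right, this step is a Diels-Alder reaction of an azine with an alkyne.

C10-C9 and C1-C11 are the two bonds that have to be made: C10 of the azine joins C9 of the alkyne, and C1 joins C11. The azine is a tetrazine, a six-membered ring of C10, N7, N3, C1, N6 and N2, in which C10 bears a methyl group and C1 a hydrogen. The alkyne is ethoxyacetylene: C9 bears the ethoxy group through its oxygen, and C11 bears a hydrogen. No drawn bond breaks outright. C10-N2, C10-N7, N6-C1 and N3-C1 each drop to a single bond, N2-N6 and N7-N3 each rise to a double bond, and C9-C11 drops to a double bond. The product is a bicyclic ring system with C1 and C10 as bridgeheads, each now with four single bonds, linked through N3 and N7, through N2 and N6, and through C11 and C9, the two ends of the new ring double bond.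

Both barriers are electronic energies in the gas phase, counted from the separated molecules, on geometries from B3LYP-D3(BJ)/def2-SVP. Between B3LYP/def2-SVP and B3LYP-D3(BJ)/def2-SVP this step's barrier moves by -8.9 kcal/mol: from 21.1 kcal/mol to 12.2 kcal/mol. The moves of 182 steps computed alike in its class have the median -9.1 kcal/mol; the middle eight tenths reach from -10.9 kcal/mol to -7.2 kcal/mol: this step lies inside that span. For a next step computed alike, put the B3LYP-D3(BJ)/def2-SVP barrier at the B3LYP/def2-SVP barrier plus the class's median, allowance 1.9 kcal/mol: no fewer than eight of ten counted steps lay within the allowance. The bare distance between this step's two barriers is 8.9 kcal/mol; adding the median gives 12.0 kcal/mol and leaves 0.2 kcal/mol: within the allowance. The 182 steps counted include this step.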